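`C[S@:9](=[O:7])[CH2:6]/[CH:4]=[CH:5]/C1CCC1`

The sulfur atom S9 carries three substituents in the reactant, and they can be read directly from the drawing of the step: `C[S@:9](=[O:7])[CH2:6]/[CH:4]=[CH:5]/C1CCC1>>C[S:9][O:7][C@@H:5](C1CCC1)[CH:4]=[CH2:6]`. On S9 sit a methyl group, the oxygen O7, drawn with a double bond to sulfur, and the methylene carbon C6. The sulfur is drawn as a stereocentre. C6 is joined to C4, and C4 is doubly bonded to C5 in a trans alkene. C4 bears one hydrogen. C5 bears one hydrogen and a cyclobutyl ring of four carbons. As drawn, from left to right, this step is a [2,3]-sigmatropic rearrangement of an allylic sulfoxide or selenoxide (the Mislow-Evans type).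

Five atoms take part in the change: S9, O7, C5, C4 and C6. The C5-O7 bond forms, joining the oxygen to the alkene carbon that bears the cyclobutyl ring. The C6-S9 bond breaks, and the methylene carbon is no longer attached to sulfur. Along the carbon chain, C4-C6 rises to a double bond and C5-C4 drops to a single bond. S9-O7 drops to a single bond. At the saddle point the reacting atoms form a ring of five atoms. The methyl group stays on sulfur and the cyclobutyl ring stays on C5 throughout the step. The product is a sulfenate ester. Its C5 is a new stereocentre as drawn, bearing oxygen, hydrogen, the cyclobutyl ring and a vinyl group whose terminal carbon is C6. Its sulfur now has only two neighbours, the methyl carbon and O7.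

The geometries come from B3LYP-D3(BJ)/def2-SVP; the barriers, electronic energies in the gas phase, count from the reactant at its lowest located minimum. 24.4 kcal/mol at M06-2X/def2-TZVP, 25.0 kcal/mol at ωB97M-V/def2-TZVP: this step's barrier moves by +0.6 kcal/mol between the two. For that change the class's median is +0.5 kcal/mol over 114 steps computed alike; eight of ten lie between -0.2 kcal/mol and +1.0 kcal/mol; this step lies inside that span. The class's median move, +0.5 kcal/mol, is small: what counts on a next step of this class computed alike is the allowance: the barrier at M06-2X/def2-TZVP with the median added came within 0.7 kcal/mol of the barrier at ωB97M-V/def2-TZVP in eight of ten or more of these steps. For this step too the sum came within the allowance: 24.9 kcal/mol, 0.1 kcal/mol from its barrier at ωB97M-V/def2-TZVP; without the median added the miss is 0.6 kcal/mol; this step is one of the 114 steps counted.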